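Can you walk me through this step, starting from the reactant end of the path?

Gladly. We start at the reactant end, with the drawing itself: `[CH2:1]=[NH+:2][CH2-:5].C[C:4](C)=[CH:3]C(F)F>>C[C:4]1(C)[CH2:1][NH:2][CH2:5][C@@H:3]1C(F)F`. The step drawn here, read from left to right, is a 1,3-dipolar cycloaddition of an azomethine ylide to an alkene.

Take `[CH2:1]=[NH+:2][CH2-:5]` and read it atom by atom. It is a chain of three heavy atoms: C1 is a methylene end with a double bond to N2, N2 carries one hydrogen and the positive charge, and a single bond joins N2 to C5, a methylene carbon with the negative charge. Now take `C[C:4](C)=[CH:3]C(F)F`. C3 and C4 share the double bond. C4 carries two methyl groups, and C3 carries one hydrogen and the difluoromethyl group.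

Across the arrow, C1 is bonded to C4 and C5 is bonded to C3, so a ring of five atoms closes. Walk round that ring and you pass C1, N2, C5, C3 and C4, and then you are back at C1. Two bonds form: C1-C4 and C5-C3. C1-N2 drops to a single bond. C4-C3 drops to a single bond as well. The two methyl groups stay on C4, and the difluoromethyl group stays on C3. The path we follow is the exo one, with the difluoromethyl group as the reference group on the alkene.

Two conventions come in here. For the energies, note that barriers are counted from the complex of the two partners; unless something else is named they are given in electronic energy, in the gas phase, at B3LYP-D3(BJ)/def2-SVP. For the bonds, bond orders are Wiberg bond orders in the IAO basis.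

Now put your eyes on the two carbon pairs that must join, C1 with C4 and C5 with C3. At 1% of the stretch of the path in which the bonds change the electronic energy at B3LYP-D3(BJ)/def2-SVP in the gas phase is 2.8 kcal/mol above the complex of the two partners, with C1-C4 at 2.90 Å (bond order 0.07), C5-C3 at 2.91 Å (0.06).

Where does the transition state lie? The transition state lies at 34% of the stretch of the path in which the bonds change.

How high is it? The calculation gives a barrier in electronic energy above the complex of the two partners at B3LYP-D3(BJ)/def2-SVP in the gas phase that comes to 4.7 kcal/mol. Beside it stands a barrier in electronic energy above the complex of the two partners at ωB97M-V/def2-TZVP//B3LYP-D3(BJ)/def2-SVP in the gas phase that comes to 5.3 kcal/mol.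

How far have the two forming bonds come at that saddle point? The two forming bonds have made 21% of their change in bond order at the transition state, on average: by that measure (under 40% early, over 60% late) it is early; where it lies on the way, in per cent of the stretch, is another measure. The path runs in one stage.

Now read C1-C4 and C5-C3 once more, on the other side of the barrier. At 98% of the stretch of the path in which the bonds change the electronic energy at B3LYP-D3(BJ)/def2-SVP in the gas phase is 46.2 kcal/mol below the complex of the two partners, with C1-C4 at 1.66 Å (bond order 0.92), C5-C3 at 1.76 Å (0.90).

At 98% of that stretch the path is not yet at its end: the energy there lies 12.7 kcal/mol above the minimum at the product end of the path. The step as a whole has a reaction energy in electronic energy between the minima at the two ends of the path at B3LYP-D3(BJ)/def2-SVP in the gas phase that comes to -58.9 kcal/mol. With the geometries unchanged, a better level, ωB97M-V/def2-TZVP, gives this step a reaction energy of -67.6 kcal/mol.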